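Student: How close can someone get to the transition state of this cycloaddition when they see nothing but the drawn structures?

The forecaster could see the two reactants, the product, the list of bonds that change, and the method and medium that the answer would refer to. It could see no energy, no length and no bond order from the calculation. Here is what was in front of it: `Cl[C:1]1=[CH:9][CH:8]=[CH:5]C1.O=C/[CH:2]=[CH:7]/Cl>>O=C[C@H:2]1[C@:1]2(Cl)C[C@@H:5]([CH:8]=[CH:9]2)[C@@H:7]1Cl`. To fix the names, partner A is `Cl[C:1]1=[CH:9][CH:8]=[CH:5]C1`, which bears C1, C5, C8 and C9, and partner B is `O=C/[CH:2]=[CH:7]/Cl`, which bears C2 and C7. One partner is a five-membered ring with two conjugated double bonds and a chlorine on C1. The other is an alkene with an aldehyde group on C2 and a chlorine on C7. As drawn, C1-C2 forms and C5-C7 forms, and a new ring closes. The reacting atoms form a ring of six atoms at the transition state, in an endo arrangement, with the carbonyl group of the aldehyde s-cis to the reacting C2-C7 double bond.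

Now the reasoning from the structures alone. The forecaster reasoned that C7 should be the electrophilic end of the alkene, while C2 next to the carbonyl group should be the less electrophilic one. From that it expected C5-C7 to be the shorter of the two new bonds at the saddle point, and it expected C1-C2 to be the longer one. The forecaster thought that the chlorine on C1 would make this carbon reluctant to pyramidalize, which should push C1-C2 out further. For the barrier, the forecaster argued that bringing two molecules together in the gas phase would add to the cost in free energy, and it expected the two chlorines to offset the help from the aldehyde group. Both new bonds were expected to be still long at the saddle point, so the forecaster judged that the transition state would lie early on the path.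

Let us go through the calculation item by item, geometry at the start. The optimised saddle point has C1-C2 at 2.63 Å at the transition state. On that distance, the forecast of 2.50 Å for C1-C2 was 0.13 Å too short, which counts as a hit. The other new bond appears as C5-C7 at 1.99 Å. The forecast of 2.12 Å for C5-C7 was 0.13 Å too long, which counts as a hit. For scale, the finished ring shows C1-C2 at 1.57 Å at the product end of the path and C5-C7 at 1.56 Å.

How far have the bonds come at that point? A definition is needed here: by bond order is meant the Wiberg bond order in the IAO basis, by charge the IAO charge, at B3LYP-D3(BJ)/def2-SVP. Counted that way, C1-C2 has made 19% of its change in bond order at the transition state, and C5-C7 has made 52% of its change in bond order. Putting both on one scale, on average the two forming bonds stand at 35% of their change in bond order. As to where the saddle point sits on the path, the blind forecast that the transition state would be early holds: the saddle point is early.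

What remains is the height of the climb, and that needs a convention: unless something else is named, an energy here is a free energy (harmonic, 1 atm) at ωB97M-V/def2-TZVP on geometries from B3LYP-D3(BJ)/def2-SVP in the gas phase, and a barrier is counted from the separated molecules. For this pair of molecules the calculation arrives at a barrier in free energy (harmonic, 1 atm) above the separated molecules at ωB97M-V/def2-TZVP//B3LYP-D3(BJ)/def2-SVP in the gas phase that comes to 28.5 kcal/mol. Set against that number, the blind forecast of 24.0 kcal/mol for the barrier in free energy (harmonic, 1 atm) above the separated molecules at ωB97M-V/def2-TZVP//B3LYP-D3(BJ)/def2-SVP in the gas phase was 4.5 kcal/mol too low.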